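I start with the drawing: `O=[C:5]1[CH2:9][C@:3](c2ccccc2)(c2ccccc2Cl)[O:1]1>>O=[C:5]=[O:1].Clc1ccccc1[C:3](c1ccccc1)=[CH2:9]`. C3 carries a phenyl ring and a second phenyl ring with a chlorine at its ortho position. C9 is a methylene group, and it links C3 to the carbonyl carbon C5. O1 closes the path from C5 back to C3. The lactone ring has four atoms.

What must change? Two bonds break: C9-C5 and C3-O1. C9-C3 rises to a double bond. O1-C5 rises to a double bond. So O1, C5 and the carbonyl oxygen leave as carbon dioxide. C3 and C9 remain as the alkene, with both aryl rings still on C3.

As drawn, from left to right, this step is a loss of carbon dioxide from a beta-lactone ([2+2] cycloreversion to an alkene).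

Now the forecaster's reading of these structures. The forecaster reasoned that both aryl rings on C3 would delocalize a developing positive charge. It expected the ortho chlorine to add only a small inductive penalty. It concluded that the two rings would outweigh that penalty. The forecaster judged that the barrier would lie well below that of an unsubstituted four-membered lactone.

The overall energy gets the same treatment. The forecaster expected energy to be released. It reasoned that losing the four-membered ring would help. It thought that carbon dioxide would bring two strong carbon-oxygen double bonds. It expected the alkene to gain conjugation with the aryl rings. It reasoned that the ortho-substituted ring would twist and limit that conjugation.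

I need a height now, and a height needs a convention. What follows is electronic energy at ωB97M-V/def2-TZVP on geometries from B3LYP-D3(BJ)/def2-SVP in the gas phase wherever nothing else is named, with each barrier counted from the reactant at its lowest located minimum.

So, how high is the pass? The calculation arrives at a 38.3 kcal/mol barrier in electronic energy above the reactant at its lowest located minimum at ωB97M-V/def2-TZVP//B3LYP-D3(BJ)/def2-SVP in the gas phase. The blind forecast of 30.0 kcal/mol for the barrier in electronic energy above the reactant at its lowest located minimum at ωB97M-V/def2-TZVP//B3LYP-D3(BJ)/def2-SVP in the gas phase came out 8.3 kcal/mol too low.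

I keep the geometries and change the method. The barrier in electronic energy above the reactant at its lowest located minimum in the gas phase, always with the saddle point and the minima on both sides as optimised at B3LYP-D3(BJ)/def2-SVP, comes to 30.9 kcal/mol at B3LYP-D3(BJ)/def2-SVP, 26.7 kcal/mol at B3LYP-D3(BJ)/def2-TZVP, 36.8 kcal/mol at ωB97X-D/def2-TZVP and 38.3 kcal/mol at ωB97M-V/def2-TZVP.

Next I set two of these against the starting level. In electronic energy in the gas phase, the change from B3LYP-D3(BJ)/def2-SVP to B3LYP-D3(BJ)/def2-TZVP//B3LYP-D3(BJ)/def2-SVP lowers the barrier, counted from the reactant at its lowest located minimum, by 4.2 kcal/mol. I take the other one as well. In electronic energy in the gas phase, the change from B3LYP-D3(BJ)/def2-SVP to ωB97X-D/def2-TZVP//B3LYP-D3(BJ)/def2-SVP raises the barrier, counted from the reactant at its lowest located minimum, by 5.9 kcal/mol.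

One last variation remains for the barrier. I try the first model of the first solvent. Going from the gas phase to a conductor-like polarizable continuum model of acetonitrile at B3LYP-D3(BJ)/def2-SVP, in electronic energy, lowers the barrier, counted from the reactant at its lowest located minimum, by 7.4 kcal/mol. I switch the model and keep the solvent. Going from the gas phase to the SMD (solvation model based on density) continuum model of acetonitrile at B3LYP-D3(BJ)/def2-SVP, in electronic energy, lowers the barrier, counted from the reactant at its lowest located minimum, by 6.2 kcal/mol. I move on to the second solvent. Going from the gas phase to a conductor-like polarizable continuum model of toluene at B3LYP-D3(BJ)/def2-SVP, in electronic energy, lowers the barrier, counted from the reactant at its lowest located minimum, by 3.7 kcal/mol. Its other model comes next. Going from the gas phase to the SMD (solvation model based on density) continuum model of toluene at B3LYP-D3(BJ)/def2-SVP, in electronic energy, lowers the barrier, counted from the reactant at its lowest located minimum, by 2.8 kcal/mol.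

Where does the step lead? The path closes with a -16.1 kcal/mol reaction energy in electronic energy between the minima at the two ends of the path at ωB97M-V/def2-TZVP//B3LYP-D3(BJ)/def2-SVP in the gas phase. Beside it stands a -19.5 kcal/mol reaction energy in electronic energy between the minima at the two ends of the path at B3LYP-D3(BJ)/def2-SVP in the gas phase. One more figure remains, a -9.8 kcal/mol reaction energy in electronic energy between the separate, relaxed molecules of the two sides at ωB97M-V/def2-TZVP//B3LYP-D3(BJ)/def2-SVP in the gas phase. The blind forecast of -20.0 kcal/mol for the reaction energy in electronic energy between the separate, relaxed molecules of the two sides at ωB97M-V/def2-TZVP//B3LYP-D3(BJ)/def2-SVP in the gas phase came out 10.2 kcal/mol too low.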